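The step as drawn is `CC(C)/[C:1](C)=[S+:2]/[O-:3].C[C:5]#[C:6]Br>>CC(C)[C@:1]1(C)[S:2][O:3][C:5](C)=[C:6]1Br`. The forecaster thought of C1 to begin with, and it reasoned that a carbon carrying both a methyl and an isopropyl group would be hard for the alkyne to reach. The step drawn here, read from left to right, is a 1,3-dipolar cycloaddition of a sulfine (a thiocarbonyl oxide) to an alkyne. Partner A is `C/[C:1](=[S+:2]\[O-:3])C(C)C`, which bears C1, S2 and O3, and partner B is `C[C:5]#[C:6]Br`, which bears C5 and C6.

What has to change? In the product, C1-C6 and O3-C5 are new bonds, the C5-C6 triple bond has become a double bond, and a five-membered ring closes through C1, S2, O3, C5 and C6. The bromine stands on C6 and the methyl group on C5. C1 keeps its methyl and isopropyl groups and becomes a ring carbon with four single bonds.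

How high should the climb be? The forecaster reasoned that the bromine would lower the alkyne orbitals a little and that the methyl group would raise them a little. It concluded that the alkyne would be only weakly activated. The forecaster expected a sluggish but feasible step from these two features.

How long should the forming bonds be at the transition state? The forecaster reasoned that C1 would have the larger orbital coefficient and that C6 would be the softer electrophile. It expected these two points to draw C1-C6 in, and it expected the groups on C1 to keep that distance from becoming too short. O3-C5 was expected to stay the longer of the two.

Where on the path should the transition state stand? The forecaster expected a central one.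

What does the saddle point look like in the calculation? The optimised structure has a single imaginary frequency of 394i cm-1, and along the path the bonds change in one stage. Take the new carbon-carbon bond. The computed structure has C1-C6 at 2.32 Å at the transition state, and the path closes with C1-C6 at 1.52 Å at the product end of the path. The blind forecast of 2.25 Å for C1-C6 at the transition state was 0.07 Å too short, which counts as a hit.

Now the carbon-oxygen bond. Here the path passes through O3-C5 at 2.17 Å and ends with O3-C5 at 1.36 Å at the product end of the path. The blind forecast of 2.35 Å for O3-C5 at the transition state was 0.18 Å too long. The guess that O3-C5 would stay the longer forming bond does not hold: it is the shorter.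

How far have the bonds come at this point? Throughout, by bond order is meant the Wiberg bond order in the IAO basis, by charge the IAO charge, at B3LYP-D3(BJ)/def2-SVP. The bond order of C1-C6 at the transition state, 0.29, and that of O3-C5, 0.28, are about the same. The bonds already present in the partners stand at a bond order of 1.32 for C1-S2 at the transition state, a bond order of 2.41 for C6-C5 and a bond order of 1.14 for S2-O3. C1-C6 has covered 30% of the way to its product bond order, and O3-C5 has covered 26% of the way to its product bond order. The motion at the saddle point is shared out as well: C1-C6 makes up 56% of the stretching of the two forming bonds in the imaginary mode, and O3-C5 makes up 44% of the stretching of the two forming bonds in the imaginary mode. On average the two forming bonds stand at 28% of their change in bond order at the transition state. On the position along the path, the blind forecast that the transition state would be central does not hold: this is an early transition state.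

What do the reacting atoms carry on the way? The terminal oxygen shows a charge of -0.81 e on O3 at the reactant end of the path, then a charge of -0.71 e on O3 at the transition state. The carbon joined to sulfur shows a charge of -0.18 e on C1 at the reactant end of the path, then a charge of -0.09 e on C1 at the transition state. Across the alkyne, the methyl-bearing carbon shows a charge of -0.02 e on C5 at the reactant end of the path, then a charge of 0.05 e on C5 at the transition state. The bromine-bearing carbon shows a charge of -0.24 e on C6 at the reactant end of the path, then a charge of -0.26 e on C6 at the transition state.

What does it cost to reach this structure? The level is PBE0-D3(BJ)/def2-TZVP//B3LYP-D3(BJ)/def2-SVP in the gas phase and the energies are given in enthalpy, unless something else is named; a barrier is counted from the complex of the two partners. The step as a whole comes to a reaction energy of -49.2 kcal/mol in enthalpy between the minima at the two ends of the path at PBE0-D3(BJ)/def2-TZVP//B3LYP-D3(BJ)/def2-SVP in the gas phase. Each partner pays for its own distortion on the way up: the electronic distortion energy of partner A at B3LYP-D3(BJ)/def2-SVP in the gas phase, 14.6 kcal/mol, and that of partner B, 14.2 kcal/mol, are about the same. The 14.6 kcal/mol of electronic energy to distort partner A, the 14.2 kcal/mol of electronic energy to distort partner B and the electronic interaction energy of -15.9 kcal/mol between them add up to the barrier of 12.9 kcal/mol in electronic energy above the separated molecules at B3LYP-D3(BJ)/def2-SVP in the gas phase. For the climb itself, the calculation gives a barrier in enthalpy above the complex of the two partners at PBE0-D3(BJ)/def2-TZVP//B3LYP-D3(BJ)/def2-SVP in the gas phase that comes to 24.9 kcal/mol. The blind forecast of 23.0 kcal/mol for the barrier in enthalpy above the complex of the two partners at PBE0-D3(BJ)/def2-TZVP//B3LYP-D3(BJ)/def2-SVP in the gas phase was 1.9 kcal/mol too low, which counts as a hit.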